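Look at the reactant with me, `C=N[C:7](N)([C:2]#N)[C-:4]=[NH2+:6]`, and begin where the forecaster began. The forecaster thought at once of a cyano group that would hop from one carbon to its neighbour. What can you read off the drawing yourself? The cyano carbon C2 sits on C7, a saturated carbon that also carries an amino group and an imine nitrogen. Next door is C4, drawn with a formal negative charge and a double bond to N6, which bears the formal positive charge. In the product, `C=N/[C:7](N)=[C:4](/[C:2]#N)[NH2:6]`, the cyano group stands on C4, N6 is a plain amino nitrogen, and both formal charges are gone. The bookkeeping is short. C7-C2 breaks. C4-C2 forms. C4-C7 rises to a double bond, and C4-N6 drops to a single bond. The reacting atoms C2, C4 and C7 make a ring of three atoms at the transition state.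

How did the forecaster get from there to a barrier? The forecaster reasoned that the cyano carbon could take up electron density while it bridges the two carbons. It reasoned that the triple bond would pass this density on to the cyano nitrogen, so the migration should be easy. The forecaster argued that cancelling the two formal charges would push the step along as well. A low climb was therefore expected.

And the look of the bridge? The forecaster assumed that the step would release a great deal of energy, so the transition state should lie early and look like the reactant. The forecaster pictured the old bond to C7 as stretched only a little beyond an ordinary single bond. The new contact to C4 was expected to be still long, which would make the bridge lopsided.

Now to the calculation, geometry first. Where does the cyano carbon start out? The optimised reactant has C7-C2 at 1.49 Å at the reactant end of the path. At the saddle point the same bond appears as C7-C2 at 1.68 Å at the transition state. The forecast of 1.75 Å for C7-C2 is 0.07 Å longer than the calculated value and counts as a hit. What about the other side of the triangle? There the structure shows C4-C2 at 1.74 Å. On this contact, the forecast of 2.05 Å for C4-C2 is 0.31 Å longer than the calculated value. You can set the two sides of the bridge next to each other: C4-C2 at the transition state, 1.74 Å, is longer than C7-C2, 1.68 Å. Once the shift is over, the new bond settles as C4-C2 at 1.43 Å at the product end of the path.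

Lengths are one way of asking how far a bond has come; bond orders are another. A word on what they mean here: the bond orders are of Wiberg's kind, in the IAO basis and the charges are IAO charges, at B3LYP-D3(BJ)/def2-SVP. For the two bonds to the migrating carbon, the analysis finds a C4-C2 bond order of 0.55 at the transition state and a C7-C2 bond order of 0.60. How far along is that? C4-C2 has covered 48% of the way to its product bond order, and C7-C2 has covered 38% of the way to its product bond order. For the pair, the two forming and breaking bonds have made 43% of their change in bond order on average. The same analysis assigns a synchronicity of 0.88 at the transition state, and along the path the bonds change in one stage. That brings you to the place of the saddle point on the path: the blind forecast that the transition state would be early does not hold: the transition state is central.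

The energies come last, and you need the convention for them: the level is M06-2X/def2-TZVP//B3LYP-D3(BJ)/def2-SVP in the gas phase and the energies are given in electronic energy, unless something else is named; a barrier is counted from the minimum at the reactant end of the path. What does the whole step yield? Between its two ends the calculation gives a reaction energy in electronic energy between the minima at the two ends of the path at M06-2X/def2-TZVP//B3LYP-D3(BJ)/def2-SVP in the gas phase that comes to -43.6 kcal/mol. How high is the climb to the three-atom ring? It comes out as a barrier of 22.6 kcal/mol in electronic energy above the minimum at the reactant end of the path at M06-2X/def2-TZVP//B3LYP-D3(BJ)/def2-SVP in the gas phase. As for the height, the blind forecast of 12.0 kcal/mol for the barrier in electronic energy above the minimum at the reactant end of the path at M06-2X/def2-TZVP//B3LYP-D3(BJ)/def2-SVP in the gas phase lies 10.6 kcal/mol under the calculated value.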